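The ring in which the bonds change has four atoms at the saddle point of this reaction: `O=[C:7](O)[NH2:4].C/[N:3]=[CH:9]/N>>C[N:3]([C:7](=O)O)[CH:9](N)[NH2:4]`. The steps of one class all share one pattern of changing bonds between the same elements; in this step two carbon-nitrogen bonds form, a carbon-nitrogen bond breaks and a carbon-nitrogen double bond becomes a single bond; the members are steps that start from two molecules, taken from a public data set and computed anew. The class takes in which changing bonds share an atom and leaves out all else in a structure; in size the members go up to 10 non-hydrogen atoms.

Which molecules meet? One is carbamic acid. Its C7 carries a carbonyl oxygen, a hydroxyl group and the amino nitrogen N4, and N4 bears two hydrogens. The other is an amidine. Its N3 carries a methyl group and stands double-bonded to C9, and C9 carries one hydrogen and an amino group of its own. Neither molecule carries a formal charge as drawn.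

Which atom meets which? Carbon C9 of the amidine meets nitrogen N4 of the acid, and C9-N4 forms. Nitrogen N3 of the amidine meets carbon C7 of the acid, and N3-C7 forms. C7-N4 breaks, and C9-N3 drops to a single bond.

How is the ring made up at the saddle point? Each molecule lends it one bond already drawn, C7-N4 from the acid and C9-N3 from the amidine, and the two forming bonds close it.

What is new in the product? C9 now bears two amino groups, one of them N4, beside its hydrogen and N3. N3 bears the methyl group, C9 and C7. C7 bears N3 in place of N4, beside its two oxygens.

B3LYP-D3(BJ)/def2-SVP for energies, geometries and harmonic frequencies alike, ideal gases at 298.15 K and 1 atm each; in this class two molecules meet at the saddle point, and barriers count from the separated molecules. Three terms lead from the electronic barrier to the free energy of activation: zero-point energy, thermal enthalpy, and minus the temperature times the entropy, each as a change. For this step the calculation gives 44.7 kcal/mol in electronic energy and 59.8 kcal/mol in free energy: its correction is +15.1 kcal/mol. +15.0 kcal/mol is the entropy term by itself: where two molecules moved and turned freely, one unit does so at the saddle point, and the rest has become vibration. Four in five of 102 counted steps of the class show a correction from +12.0 kcal/mol to +15.1 kcal/mol, median +13.9 kcal/mol; this step's correction lies at the upper end of that range. On a further step of the class add 13.9 kcal/mol to the electronic barrier and keep a margin of 1.9 kcal/mol: that held in at least four of five counted steps. 44.7 kcal/mol plus 13.9 kcal/mol makes 58.6 kcal/mol; computed: 59.8 kcal/mol; the gap, 1.2 kcal/mol, lies inside the margin.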